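How high is the barrier of the step `C[SiH:4](C)[CH2:3][C:2](c1ccccc1)=[O:5]>>C[SiH:4](C)[O:5][C:2](c1ccccc1)=[CH2:3]`, and what does its transition state look like?

The forecaster could see the two structures, the bonds that change, the level and the medium, and it could see no number of the calculation. As drawn, from left to right, this step is a 1,3-shift of a silyl group from carbon to oxygen.

On the left side Si4 carries two methyl groups and one hydrogen, and its fourth bond goes to C3. C3 is a methylene carbon joined to C2, and C2 carries the phenyl group and the doubly bonded oxygen O5. On the right side Si4 is attached to O5, and C3 has become the methylene end of a carbon-carbon double bond to C2. The Si4-O5 bond forms and the Si4-C3 bond breaks. C3-C2 rises to a double bond, and C2-O5 drops to a single bond. The phenyl group stays on C2 and the methyl groups and the hydrogen stay on Si4, so none of them changes its bonds as drawn.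

The forecaster pictured Si4 leaving C3 as O5 took it up in a single intramolecular event. It reasoned that the carbon-oxygen double bond would relax to a single bond during that same event. It pictured silicon between the departing carbon and the incoming oxygen. The forecaster thought the two methyl groups and the hydrogen on Si4 were small enough to leave the approach of O5 open. The forecaster reasoned that a shift of this kind would still demand distortion and partial bond breaking. It expected the phenyl group on C2 to lower the barrier somewhat by conjugating with the developing carbon-carbon double bond. At the transition state it expected Si4-C3 to be stretched past its normal length. Si4-O5 should still be long at that point. The forecaster judged that the making of one bond and the breaking of the other would stand about level there. It concluded that the transition state would be central.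

The calculation locates a saddle point with a single imaginary frequency of 446i cm-1. Of the stretching of the two forming and breaking bonds in the imaginary mode, Si4-C3 makes up 69%. Along the path the bonds change in one stage.

Take the breaking bond next. It runs from an Si4-C3 distance of 1.92 Å at the reactant end of the path to an Si4-C3 distance of 2.28 Å at the transition state. The forecast of 2.25 Å for Si4-C3 came out 0.03 Å too short, which counts as a hit.

The forming bond, read from the other end of the path, runs from an Si4-O5 distance of 1.69 Å at the product end of the path back to an Si4-O5 distance of 1.95 Å at the transition state. The forecast of 2.00 Å for Si4-O5 came out 0.05 Å too long, which counts as a hit.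

In what follows, bond orders are Wiberg bond orders in the IAO basis and charges are IAO charges, at B3LYP-D3(BJ)/def2-SVP. The saddle point carries an Si4-O5 bond order of 0.41 at the transition state beside an Si4-C3 bond order of 0.38. Within the carbonyl part of the molecule it carries a C3-C2 bond order of 1.37 and a C2-O5 bond order of 1.32.

The charges can be read atom by atom, from the reactant end to the saddle point. Silicon appears as Si4 with a charge of 0.97 e at the reactant end of the path, then as Si4 with a charge of 1.07 e at the transition state. Oxygen appears as O5 with a charge of -0.44 e at the reactant end of the path, then as O5 with a charge of -0.53 e at the transition state. The methylene carbon appears as C3 with a charge of -0.56 e at the reactant end of the path, then as C3 with a charge of -0.52 e at the transition state.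

How far have the two silicon bonds come? Si4-O5 has made 53% of its change in bond order, and Si4-C3 has made 55% of its change in bond order. On average the two forming and breaking bonds stand at 54% of their change in bond order. The blind forecast that the transition state would be central holds: this is a central transition state.

The energies remain. Barriers are counted from the reactant at its lowest located minimum; unless something else is named they are given in free energy (low modes after Grimme, 1 M), in the gas phase, at PBE0-D3(BJ)/def2-SVP//B3LYP-D3(BJ)/def2-SVP. For the step as a whole the calculation gives a -4.1 kcal/mol reaction energy in free energy (low modes after Grimme, 1 M) between the separate, relaxed molecules of the two sides at PBE0-D3(BJ)/def2-SVP//B3LYP-D3(BJ)/def2-SVP in the gas phase.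

Continuum media come next. Going from the gas phase to a conductor-like polarizable continuum model of acetonitrile at B3LYP-D3(BJ)/def2-SVP, in electronic energy, raises the barrier, counted from the reactant at its lowest located minimum, by 1.1 kcal/mol. Going from the gas phase to the SMD (solvation model based on density) continuum model of toluene at B3LYP-D3(BJ)/def2-SVP, in electronic energy, moves the barrier, counted from the reactant at its lowest located minimum, by 0.5 kcal/mol, which counts as about the same.

Last comes the barrier across the methods. Keeping the structures of the saddle point and of the minima on both sides as B3LYP-D3(BJ)/def2-SVP gave them, the barrier in free energy (low modes after Grimme, 1 M) above the reactant at its lowest located minimum in the gas phase is 31.3 kcal/mol at B3LYP-D3(BJ)/def2-SVP, 29.1 kcal/mol at B3LYP/6-31G(d), 31.7 kcal/mol at M06-2X/6-311+G(d,p), 27.5 kcal/mol at ωB97M-V/def2-TZVP and 30.1 kcal/mol at PBE0-D3(BJ)/def2-SVP. The blind forecast of 28.0 kcal/mol for the barrier in free energy (low modes after Grimme, 1 M) above the reactant at its lowest located minimum at PBE0-D3(BJ)/def2-SVP//B3LYP-D3(BJ)/def2-SVP in the gas phase came out 2.1 kcal/mol too low.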